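`[H]/N=[C:9](N)\[C:8](=N/[H])[NH2:5]`

Four atoms, C8, C9, N5 and H5, form the ring at the saddle point in which the bonds of this reaction change: `[H]/N=[C:9](N)\[C:8](=N/[H])[NH2:5]>>N=[C:8]=[NH:5].[H]/N=[CH:9]/N`. In this step a carbon-hydrogen bond forms, a carbon-carbon bond breaks, a hydrogen-nitrogen bond breaks and a carbon-nitrogen single bond becomes a double bond; the steps of its class, steps that start from one molecule, taken from two public data sets and computed anew, all share this pattern of bonds between the same elements. Of a structure only the changing bonds, and which of them have an atom in common, decide on membership; 9 non-hydrogen atoms is the largest member's size. The reactant is one open-chain molecule built on the C8-C9 single bond. Each of these two carbon atoms carries an imino group and an amino group, which gives it three neighbours. At C8 the amino nitrogen is N5, which bears two hydrogens, and H5 is one of them. C9 is bonded to C8 and to its two nitrogens, and as drawn it has no bond to hydrogen. In the reactant the four reacting atoms lie in the open sequence H5, N5, C8, C9. The N5-H5 bond breaks and the C9-H5 bond forms. The C8-C9 bond breaks, and the one molecule becomes two. The C8-N5 bond rises to a double bond. One product is carbodiimide, in which C8 now carries two doubly bonded nitrogens and N5 bears one hydrogen. The other is formamidine, in which C9 now bears the former H5 along with its imino and amino groups. Measured from the minimum at the reactant end of the path, the two barriers share one level, B3LYP-D3(BJ)/def2-SVP in the gas phase, which also gave geometries and harmonic frequencies; in this class one molecule passes through the saddle point. To the electronic barrier is added the change in zero-point energy, the energy that a molecule's vibrations keep even at absolute zero. This step has an electronic barrier of 90.0 kcal/mol; with zero-point energy it stands at 83.4 kcal/mol: a correction of -6.6 kcal/mol. -5.1 kcal/mol is the median correction over 163 of the class's steps, and -6.6 kcal/mol to -3.5 kcal/mol holds four in five of them; the step told here lies at the lower end of that range. On a further step of the class take 5.1 kcal/mol off the electronic barrier and keep a margin of 1.6 kcal/mol: that held in at least four of five counted steps. On this step the rule predicts 84.9 kcal/mol, the calculation finds 83.4 kcal/mol, 1.5 kcal/mol away, inside the margin.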